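`C[C:4]#[N+:9][N-:8][C:6](c1ccccc1)=[CH2:7]`

Around the reacting atoms, as drawn: a methyl group on C4, a phenyl ring on C6, and at C7 a bare methylene end carrying two hydrogens, in `C[C:4]#[N+:9][N-:8][C:6](c1ccccc1)=[CH2:7]>>C[C:4]1=[N:9][N:8]=[C:6](c2ccccc2)[CH2:7]1`. The step drawn here, read from left to right, is a 1,5-electrocyclisation of an N-vinyl nitrile imine.

The reactant, `[CH2:7]=[C:6]([N-:8][N+:9]#[C:4]C)c1ccccc1`, is a single open-chain molecule, and its reacting chain has five atoms, running C4, N9, N8, C6, C7. C4 is triply bonded to N9. N9 carries the formal plus charge and N8 the formal minus charge. N8 is singly bonded to C6, and C6 is doubly bonded to C7. The phenyl ring hangs on C6, the carbon next to the negative nitrogen, and its six carbons stay outside the chain. The methyl group is the one substituent at the other end. The chain therefore has a carbon at each end, C4 and C7, and these two are not bonded to each other in the reactant.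

Now the changes, reading across the arrow. C4-C7 forms, the one new bond of the step, joining the two chain ends. C6-C7 drops to a single bond. N8-C6 rises to a double bond. C4-N9 goes from the triple bond of the drawing to a double bond. No drawn bond breaks, and no hydrogen moves between atoms.

The product, `C[C:4]1=[N:9][N:8]=[C:6](c2ccccc2)[CH2:7]1`, is an isomer of the reactant. What is new in it is the five-membered ring closed through C4-C7, with two carbon-nitrogen double bonds and no formal charges. C7 is now a methylene bonded to both C4 and C6, and each of those carbons keeps its group.

Gas phase, electronic energies, barriers from the reactant at its lowest located minimum; the geometries come from B3LYP-D3(BJ)/def2-SVP. At B3LYP/def2-SVP this step's barrier is 18.0 kcal/mol, at B3LYP-D3(BJ)/def2-SVP 16.7 kcal/mol: a move by -1.3 kcal/mol. Among the 52 steps of its class computed alike the median move is -1.8 kcal/mol; between -2.0 kcal/mol and -1.2 kcal/mol lie eight of ten: this step lies inside that span. For a next step of this class computed alike: add the class's median to the barrier at B3LYP/def2-SVP and allow for 0.6 kcal/mol: in eight of ten or more of these steps the sum lay that near the barrier at B3LYP-D3(BJ)/def2-SVP. For this step the sum is 16.2 kcal/mol and the barrier at B3LYP-D3(BJ)/def2-SVP 16.7 kcal/mol: 0.5 kcal/mol apart, within the allowance; with nothing added the two barriers lie 1.3 kcal/mol apart; this step is one of the 52 steps counted.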